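The reactant `C[C:4](=[C:8]=N)[C:9](=O)[CH2:2]C` carries three groups on C4: a methyl group, the cumulated carbon C8 with its terminal nitrogen, and the carbonyl carbon C9. On its other side C9 holds the oxygen and the methylene carbon C2 of an ethyl group. The product `[H]/N=[C:8]1\[C:9](=O)[C:4]1(C)[CH2:2]C` is a ring of three carbons, C4, C8 and C9, with the oxygen still on C9, the nitrogen now in an exocyclic imine on C8, and both methyl and ethyl on C4. Reading one drawing against the other gives the changes. C2-C9 breaks. C2-C4 forms, so the ethyl group moves from the carbonyl carbon to its neighbour. C9-C8 forms and closes the ring. The reacting atoms C2, C4, C8 and C9 make up a ring of four atoms at the transition state.

From the structures alone the forecaster pictured the step as a shift of the ethyl group across the bond joining C9 and C4. It reasoned that C9 would be left short of electrons once C2 departs, and that C4 would push density along the cumulated system so that C8 could bond to C9. The loss of C2-C9 was therefore expected to come before the closure of C9-C8. The forecaster concluded that the path would run in two stages, migration and then ring closure. The forecaster judged the small-ring product to be much the poorer in energy, so the transition state should lie late. An alkyl shift away from a carbonyl carbon was thought to be costly in itself, and the barrier was expected to be very high.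

Two conventions are needed for following the path: energies are given in electronic energy at B3LYP-D3(BJ)/def2-SVP in the gas phase, unless something else is named, and a barrier is counted from the minimum at the reactant end of the path, and by bond order is meant the Wiberg bond order in the IAO basis, by charge the IAO charge. The place to look on the way up is the carbonyl carbon, which holds one bond to the ethyl group and is acquiring one to C8. 26% into the stretch of the path in which the bonds change, the electronic energy at B3LYP-D3(BJ)/def2-SVP in the gas phase stands at 89.5 kcal/mol above the minimum at the reactant end of the path; C2-C4 is 2.48 Å long (bond order 0.10), C9-C8 is 1.69 Å long (0.50), C2-C9 is 1.99 Å long (0.49). The top of the profile comes next, and the transition state lies at 42% of the stretch of the path in which the bonds change. The climb to it comes out as a 94.9 kcal/mol barrier in electronic energy above the minimum at the reactant end of the path at B3LYP-D3(BJ)/def2-SVP in the gas phase. A single-point energy on the same geometries gives a 97.2 kcal/mol barrier in electronic energy above the minimum at the reactant end of the path at ωB97M-V/def2-TZVP//B3LYP-D3(BJ)/def2-SVP in the gas phase. On the height, the blind forecast of 50.0 kcal/mol for the barrier in electronic energy above the minimum at the reactant end of the path at B3LYP-D3(BJ)/def2-SVP in the gas phase lies 44.9 kcal/mol under the calculated value. As to where the saddle point sits, the blind forecast that the transition state would be late does not hold: judged by how far the bond changes have come, the transition state is central.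

What remains to be looked at is the migrating carbon C2 and its distance to C4. For this pair of bonds the calculation finds that along the path C2-C9 changes before C2-C4. The end of the stretch shows the ethyl group at its new position on the ring. 99% into the stretch of the path in which the bonds change, the electronic energy at B3LYP-D3(BJ)/def2-SVP in the gas phase stands at 56.4 kcal/mol above the minimum at the reactant end of the path; C2-C4 is 1.66 Å long (bond order 0.88), C9-C8 is 1.50 Å long (0.92), C2-C9 is 2.33 Å long (0.03). Concerning the shape of the profile, the blind forecast that the path would run in two stages does not hold: the path has a single stage. For the sequence of the two bonds at the carbonyl carbon, the forecast that C2-C9 would change before C9-C8 along the path stays open: the calculation does not settle it.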